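Which number is the barrier of the step `CC(C)[C:9]1=[CH:5][C@@H:6](C)[S:4](=O)(=O)[CH2:1]1>>CC(C)[C:9](/[CH:5]=[CH:6]\C)=[CH2:1].O=[S:4]=O`? The two bonds to be broken are C6-S4 and C1-S4, and no bond forms between atoms that were unbonded. Within the carbon skeleton, C5-C9 drops to a single bond, while C6-C5 and C9-C1 each rise to a double bond. The reactant is a five-membered ring of one sulfur and four carbons. S4 carries two oxygens, C9 the isopropyl group and C6 a methyl group, and C1 is a methylene. S4 departs with both oxygens as `O=S=O`, and the four ring carbons remain in the open chain of the diene `[CH2:1]=[C:9](/[CH:5]=[CH:6]\C)C(C)C`. C6, the stereocentre of the reactant, ends up as a carbon of a double bond. The step drawn here, read from left to right, is a cheletropic loss of sulfur dioxide from a 3-sulfolene to a diene.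

Three questions are open. How high does the saddle point stand? From which minimum is its height taken? And how does the number move when the same geometries are taken to other levels?

Barriers are counted from the reactant at its lowest located minimum; unless something else is named they are given in electronic energy, in the gas phase, at ωB97M-V/def2-TZVP//B3LYP-D3(BJ)/def2-SVP. The step then has a barrier of 39.2 kcal/mol in electronic energy above the reactant at its lowest located minimum at ωB97M-V/def2-TZVP//B3LYP-D3(BJ)/def2-SVP in the gas phase.

The second question concerns the zero. One molecule enters this step, so there are no two partners to separate. A second count yields a barrier of 38.7 kcal/mol in electronic energy above the minimum at the reactant end of the path at ωB97M-V/def2-TZVP//B3LYP-D3(BJ)/def2-SVP in the gas phase.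

The third question concerns the level, with every structure held as it is. On the geometries optimised at B3LYP-D3(BJ)/def2-SVP, the saddle point's and those of the minima on both sides, the barrier in electronic energy above the reactant at its lowest located minimum in the gas phase comes to 23.7 kcal/mol at B3LYP-D3(BJ)/def2-SVP, 29.8 kcal/mol at B3LYP-D3(BJ)/def2-TZVP, 33.2 kcal/mol at M06-2X/6-311+G(d,p), 39.2 kcal/mol at ωB97X-D/def2-TZVP and 39.2 kcal/mol at ωB97M-V/def2-TZVP. Each of these entries can be read against the level of the geometries itself. Along that row, in electronic energy in the gas phase, the change from B3LYP-D3(BJ)/def2-SVP to B3LYP-D3(BJ)/def2-TZVP//B3LYP-D3(BJ)/def2-SVP raises the barrier, counted from the reactant at its lowest located minimum, by 6.1 kcal/mol. At the next entry, in electronic energy in the gas phase, the change from B3LYP-D3(BJ)/def2-SVP to M06-2X/6-311+G(d,p)//B3LYP-D3(BJ)/def2-SVP raises the barrier, counted from the reactant at its lowest located minimum, by 9.5 kcal/mol. At the entry after that, in electronic energy in the gas phase, the change from B3LYP-D3(BJ)/def2-SVP to ωB97X-D/def2-TZVP//B3LYP-D3(BJ)/def2-SVP raises the barrier, counted from the reactant at its lowest located minimum, by 15.5 kcal/mol.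

Where the step leads remains. The path closes with a reaction energy in electronic energy between the minima at the two ends of the path at B3LYP-D3(BJ)/def2-SVP in the gas phase that comes to 4.3 kcal/mol. The calculation also reports a reaction energy in electronic energy between the minima at the two ends of the path at ωB97M-V/def2-TZVP//B3LYP-D3(BJ)/def2-SVP in the gas phase that comes to 17.6 kcal/mol.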